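`CC(=O)c1ccc([C:9](=[O:1])[N:6](C)[SiH3:5])cc1`

Si5-O1 has to be made and Si5-N6 has to be broken in the reaction `CC(=O)c1ccc([C:9](=[O:1])[N:6](C)[SiH3:5])cc1>>CC(=O)c1ccc(/[C:9]([O:1][SiH3:5])=[N:6]\C)cc1`. N6-C9 and C9-O1 change their bond order in the same step. The reactant is a silyl amide: its carbonyl carbon C9 carries a double bond to O1 and a single bond to N6, and N6 carries the silyl group through Si5. The product is a silyl imidate and an isomer of the reactant: C9 carries a double bond to N6 and a single bond to O1, and O1 carries the silyl group through Si5. The step drawn here, read from left to right, is a 1,3-shift of a silyl group from nitrogen to oxygen.

The four reacting atoms can be read as a chain, with Si5 on N6, N6 on C9 and C9 on O1 in the reactant. The silyl group starts at one end of the unit N6, C9, O1 and finishes at the other end, with C9 in the middle on both sides of the arrow. Si5-O1 forms and Si5-N6 breaks. N6-C9 rises to a double bond, and C9-O1 drops to a single bond. O1 has one neighbour in the reactant and two in the product, while N6 has three neighbours in the reactant and two in the product.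

The groups at these atoms stay the same throughout. Si5 bears three hydrogens on both sides, so it has four bonds in each structure. N6 bears a methyl group on both sides. C9 bears a benzene ring on both sides, and that ring carries an acetyl group in the para position relative to C9. The carbonyl of the acetyl group is drawn alike in reactant and product, and none of its bonds stands among those that change. Neither structure carries a formal charge.

How far a bond has come means the share that it has made of its change in Wiberg bond order between the path's two ends; energies are electronic, at B3LYP-D3(BJ)/def2-SVP, in the gas phase, counted from the minimum at the reactant end of the path. This step's barrier is 12.0 kcal/mol and its reaction energy +4.7 kcal/mol. The saddle point in numbers: Si5-O1 1.92 Å (bond order 0.46) and Si5-N6 2.01 Å (bond order 0.47). On the mean the two forming and breaking bonds have come 53% of their way at the saddle point; the 46 steps of its class computed alike show a median of 51%, eight of ten between 48% and 55%: this step lies inside that span. Cut in two at their median reaction energy, +9.2 kcal/mol, these steps part so: the less uphill half has its saddle points at a median of 49%, the other half at 53%: in this class the bonds have come less far at the saddle points of the less uphill steps; this step is of the less uphill half. Its class beside two others computed alike, in the order of their median reaction energies; each gives that median and the median of how far the bonds have come at the saddle points: a diimide reduction of an alkene, 222 steps: -71.4 kcal/mol, 21%; a retro-Diels-Alder loss of an alkene from a bicyclooctadiene to an arene, 43 steps: -10.3 kcal/mol, 50%; this step's class, 46 steps: +9.2 kcal/mol, 51%. In this step's class the bonds have come within 4 points of the class's median in eight of ten or more of the steps: so much to allow for on a next step of the class; less far the less uphill that next step is.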